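Notes on `C[C@@H:6]1[CH:3]=[C:9](c2ccccc2)[O:5]1>>C/[CH:6]=[CH:3]/[C:9](c1ccccc1)=[O:5]`, bonds first. O5-C6 breaks. O5-C9 rises to a double bond, C3-C6 gains double-bond character, and C9-C3 drops to a single bond. The step drawn here, read from left to right, is a four-electron ring opening of a 2H-oxete.

The drawn reactant `C[C@@H:6]1[CH:3]=[C:9](c2ccccc2)[O:5]1` is a four-membered ring holding one oxygen. C6 carries the methyl group and is a stereocentre, C3 carries a hydrogen, and C9 carries the phenyl group. In the product `C/[CH:6]=[CH:3]/[C:9](=[O:5])c1ccccc1` the phenyl group sits on the ketone carbon C9, the methyl group sits on C6, and the stereocentre is gone.

So what is open? How far has O5-C6 stretched at the saddle point, and how far along is it in bond order? Have the three bonds that change order moved by as much as the one that breaks? Does charge gather on O5 as C6 lets go? Where does the saddle point stand between the two ends, and how high is it? Where does the step finish?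

The bond to be broken starts with O5-C6 at 1.48 Å at the reactant end of the path. The optimised saddle point, with a single imaginary frequency of 613i cm-1, has O5-C6 at 1.96 Å at the transition state. A word on the scale before going on: bond orders are Wiberg bond orders in the IAO basis and charges are IAO charges, at B3LYP-D3(BJ)/def2-SVP. O5-C6 has covered 46% of the way to its product bond order at the transition state. At the oxygen end the structure has a bond order of 0.52 for O5-C6 beside a bond order of 1.31 for O5-C9. Along the carbon chain it has a bond order of 1.24 for C3-C6 and a bond order of 1.46 for C9-C3.

Now the charge question. The oxygen carries a charge of -0.39 e on O5 at the reactant end of the path and then a charge of -0.46 e on O5 at the transition state. The carbon it parts from carries a charge of 0.13 e on C6 at the reactant end of the path and then a charge of 0.12 e on C6 at the transition state.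

The saddle point is central, and the path has a single stage.

Now the height. Unless something else is named, an energy here is an electronic energy at ωB97M-V/def2-TZVP on geometries from B3LYP-D3(BJ)/def2-SVP in the gas phase, and a barrier is counted from the reactant at its lowest located minimum. Keeping the structures of the saddle point and of the minima on both sides as B3LYP-D3(BJ)/def2-SVP gave them, the barrier in electronic energy above the reactant at its lowest located minimum in the gas phase is 23.0 kcal/mol at B3LYP-D3(BJ)/def2-SVP, 22.5 kcal/mol at B3LYP-D3(BJ)/6-31G(d), 25.2 kcal/mol at PBE0-D3(BJ)/def2-TZVP, 25.4 kcal/mol at ωB97X-D/6-311+G(d,p) and 25.5 kcal/mol at ωB97M-V/def2-TZVP. Two continuum checks come next. Going from the gas phase to the SMD (solvation model based on density) continuum model of acetonitrile at B3LYP-D3(BJ)/def2-SVP, in electronic energy, lowers the barrier, counted from the reactant at its lowest located minimum, by 1.3 kcal/mol. Going from the gas phase to the SMD (solvation model based on density) continuum model of toluene at B3LYP-D3(BJ)/def2-SVP, in electronic energy, moves the barrier, counted from the reactant at its lowest located minimum, by 0.6 kcal/mol, which counts as about the same.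

Last, the end point of the step: the calculation has a reaction energy in electronic energy between the separate, relaxed molecules of the two sides at ωB97M-V/def2-TZVP//B3LYP-D3(BJ)/def2-SVP in the gas phase that comes to -22.7 kcal/mol.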